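Student: When these two molecules join into a ring, where on the way does the transition state lie, and how high is it?

Let us begin with what the structures show. One partner is `Cl[C:1]#[N+:6][O-:8]`. In it C1 carries a chlorine atom and is drawn with a triple bond to N6; N6 bears a formal positive charge, and O8, bonded to N6, bears a formal negative charge. The other partner is `CS[CH:4]=[CH2:7]`. Its double bond joins C4 and C7. C4 carries the methylthio group and one hydrogen, while C7 is a plain methylene end.

The product is `CS[C@H:4]1[C:1](Cl)=[N:6][O:8][CH2:7]1`, a ring of five atoms as drawn. Reading round it, C4 is bonded to C1, C1 to N6, N6 to O8, O8 to C7, and C7 back to C4. Two bonds must form: C1-C4 is a new bond, and O8-C7 is a new bond. In the drawing, C1-N6 drops to a double bond, and C4-C7 drops to a single bond. The chlorine stays on C1 and the sulfur stays on C4, so the two substituents end up on neighbouring ring carbons.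

That leaves these questions. How long are the two new bonds at points along the way? Where does the transition state lie? How high is the barrier?

Two conventions are needed for the answers. For the energies, barriers are counted from the complex of the two partners; unless something else is named they are given in electronic energy, in the gas phase, at B3LYP-D3(BJ)/def2-SVP. For the bonds, by bond order is meant the Wiberg bond order in the IAO basis, by charge the IAO charge.

Now walk along the path from the reactant end, and keep your eye on the two gaps, the one between C1 and C4 and the one between O8 and C7. On the climb, 24% into the stretch of the path in which the bonds change, the electronic energy at B3LYP-D3(BJ)/def2-SVP in the gas phase stands at 13.2 kcal/mol above the complex of the two partners; C1-C4 is 2.33 Å long (bond order 0.19), O8-C7 is 2.41 Å long (0.16).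

Where is the top? According to the calculation, the transition state lies at 31% of the stretch of the path in which the bonds change. As for its character, judged by how far the bond changes have come, the transition state is early.

Look next at the same two distances and their bond orders beyond the top. There, 50% into the stretch of the path in which the bonds change, the electronic energy at B3LYP-D3(BJ)/def2-SVP in the gas phase stands at 9.0 kcal/mol above the complex of the two partners; C1-C4 is 2.02 Å long (bond order 0.53), O8-C7 is 2.17 Å long (0.43).

You may also ask when each new bond reaches its midpoint. For the carbon-carbon bond, C1-C4 is half changed at 48% of the stretch of the path in which the bonds change. For the oxygen-carbon bond, O8-C7 is half changed at 53% of that stretch. On the shape of the whole event, the path runs in one stage.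

What remains is the height. The path itself has a barrier of 13.6 kcal/mol in electronic energy above the complex of the two partners at B3LYP-D3(BJ)/def2-SVP in the gas phase. A single-point energy on the same geometries yields a barrier of 16.6 kcal/mol in electronic energy above the complex of the two partners at ωB97M-V/def2-TZVP//B3LYP-D3(BJ)/def2-SVP in the gas phase.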